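Let us start with what sits on the reacting atoms of this step: `Cl[C:6]#[N+:1][O-:3].CC[C:5]#[C:7]C(=O)OC>>CC[c:5]1[o:3][n:1][c:6](Cl)[c:7]1C(=O)OC`. Take the chlorine-bearing molecule, `Cl[C:6]#[N+:1][O-:3]`. What do you see? A chain of four atoms: a chlorine atom on C6, a triple bond between C6 and N1, and a single bond between N1 and O3. N1 carries the formal plus charge and O3 the formal minus charge. Now the partner, `CC[C:5]#[C:7]C(=O)OC`. What does it carry? Its triple bond runs between C5 and C7. C5 bears an ethyl group, whose methylene carbon stands next to C5. C7 bears a methyl ester group, whose carbonyl carbon stands next to C7. Neither C5 nor C7 carries a hydrogen atom.

The step drawn here, read from left to right, is a 1,3-dipolar cycloaddition of a nitrile oxide to an alkyne.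

Which ends meet? Two bonds form: C6-C7 and O3-C5. The chlorine-bearing carbon is then joined to the ester-bearing carbon, and the oxygen is joined to the ethyl-bearing carbon. Can you trace the ring in the product, `CC[c:5]1[o:3][n:1][c:6](Cl)[c:7]1C(=O)OC`? Start at C5 and walk to O3, N1, C6 and C7, then return to C5: that makes five atoms. Where have the groups gone? The ethyl group stays on C5, beside O3. The chlorine atom stays on C6, beside N1. The ester group stays on C7, between C5 and C6. And what of the bonds that were there from the outset? The drawn triple bonds C6-N1 and C7-C5 both stand in the product as bonds of the ring, and neither is drawn as a triple bond there. Is any bond lost? None is: the atoms joined in the two reactants all stay joined in the product, N1 and O3 among them. The product carries no formal charges. Now go to the saddle point of the path between these ends. There the reacting atoms C6, C7, C5, O3 and N1 form a ring of five atoms.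

At B3LYP-D3(BJ)/def2-SVP in the gas phase: electronic energies, counted from the complex of the two partners; a bond's progress is the share made of its change in Wiberg bond order between the path's two ends. 12.1 kcal/mol is the barrier, -88.5 kcal/mol the reaction energy. The saddle point in numbers: C6-C7 2.31 Å (bond order 0.21) and O3-C5 2.34 Å (bond order 0.18). 16%: so far, on the mean, the two forming bonds have come at the saddle point; over 118 steps of the class, computed alike, the median is 18%, and the middle eight tenths run from 16% to 20%: this step lies at the lower edge of that span, within a point of its end. These steps split at their median reaction energy, -76.2 kcal/mol: the more downhill half has its saddle points at a median of 17%, the other half at 19%: in this class the bonds have come less far at the saddle points of the more downhill steps; this step is of the more downhill half. Its class beside two others computed alike, in the order of their median reaction energies; each gives that median and the median of how far the bonds have come at the saddle points: this step's own class, 118 steps: -76.2 kcal/mol, 18%; 32 steps of the kind a cycloreversion of a primary ozonide to a carbonyl oxide and a carbonyl compound: -10.1 kcal/mol, 54%; 509 steps of the kind a Cope rearrangement: -2.0 kcal/mol, 49%. Within 2 points of the median of this step's class: there lie eight of ten or more of its steps, and so much a next step of the class has to allow for; less far the more downhill that next step is.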